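`[RhH2+:4]<-1<-2(<-[P:5](C)(C)CC[P:1]2(C)C)(<-[CH2:3]=[CH:2]1Cn1nnc(c1)/C=C\c1cccs1)<-[OH]C`

Your organic partner is a terminal alkene, C2-C3, held side-on by Rh4. C2 carries a methylene group that leads to a nitrogen of a five-membered triazole ring, and that ring reaches through a vinyl link to a thiophene. Here is the step: `[RhH2+:4]<-1<-2(<-[P:5](C)(C)CC[P:1]2(C)C)(<-[CH2:3]=[CH:2]1Cn1nnc(c1)/C=C\c1cccs1)<-[OH]C>>[RhH+:4]<-1(<-[OH]C)(<-[P:5](CC[P:1]1(C)C)(C)C)[C@@H:2](Cn1cc(nn1)/C=C\c1sccc1)[CH3:3]`. What happens here is a hydride shift from a cationic rhodium dihydride to the end carbon of a bound alkene. Arrows mark ligand atoms that lend electrons to the metal, and neighbouring carbons with arrows are held side-on as one unit. OrbMol v2 (a neural network potential) produced both energies and geometries.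

What else sits on the metal? At the start Rh4 bears bis(dimethylphosphino)ethane and methanol. H4 also sits on Rh4, beside a second hydrogen. Which atoms move? C3-H4 forms, and Rh4-H4 and Rh4-C3 pass into an agostic contact. How does the alkene stand before the shift begins? At the start the alkene is already lined up with the bond from Rh4 to H4. What charge does the whole carry? The whole is a cation with one charge, computed without a counterion. How many arrangements around the metal did you get? One arrangement of the ligands was computed. What does the drawing of the end leave open? At the end H4 and C3 are held by Rh4 in an agostic contact that is not drawn.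

Now follow the shape. How far does H4 leave the metal? In the starting form Rh4-H4 is 1.58 Å, at the top of the barrier 1.62 Å, in the final form 1.86 Å. And the end carbon? Rh4-C3 is 2.22 Å in the starting form, 2.22 Å at the top of the barrier and 2.32 Å in the final form. What of the new bond? C3-H4 is 1.18 Å in the final form. No length is given for C3-H4 at the saddle point, where the method is less certain. How does the alkene itself respond? At the top of the barrier C2-C3 is 1.42 Å; it is 1.38 Å in the starting form and 1.50 Å in the final form. What happens to the hold on C2? Rh4-C2 goes from 2.16 Å at the top of the barrier to 2.07 Å in the final form. What do P1 and P5 do, tied with Rh4 into a five-membered ring? Rh4-P1 moves from 2.37 Å through 2.32 Å at the top of the barrier to 2.23 Å. Rh4-P5 measures 2.30 Å at the top of the barrier, against 2.27 Å in the starting form and 2.35 Å in the final form.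

Turn to the energies. OrbMol v2 was fitted to ωB97M-V/def2-TZVPD, and a small network taught at that level on similar steps corrected its electronic energies. Zero-point energy is not part of the electronic energies, while a hydrogen moves in this step. The zero is the first minimum, in gas-phase electronic energy. How tall is the step? The path climbs over a barrier of 4.2 kcal/mol. The path was followed from a single initial conformer. Where does it finish? Counted from the start, the final form is 2.1 kcal/mol lower. The final form faces a return barrier of 6.3 kcal/mol. Only this step of the cycle was computed.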